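Four bonds have to change in `CC(C)[C:7]1=[CH:8][C:3](=O)[C@H:4]1F>>CC(C)/[C:7]([CH:8]=[C:3]=O)=[CH:4]\F`: C3-C4 breaks, C3-C8 rises to a double bond, C7-C4 rises to a double bond, and C8-C7 drops to a single bond. The substituents stay where they are drawn: the oxygen on C3, the fluorine on C4, the isopropyl group on C7. The ring of the reactant has four atoms, and the product has none. The step drawn here, read from left to right, is an electrocyclic ring opening of a cyclobutenone to a vinylketene.

How high is the barrier of this opening? Is that height a single number, or does it depend on the kind of energy quoted and on where the count starts? Every answer below refers to one and the same saddle point.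

For what follows, the level is ωB97M-V/def2-TZVP//B3LYP-D3(BJ)/def2-SVP in the gas phase and the energies are given in electronic energy, unless something else is named; a barrier is counted from the reactant at its lowest located minimum. The discussion starts from the bare figure: the calculation finds a barrier in electronic energy above the reactant at its lowest located minimum at ωB97M-V/def2-TZVP//B3LYP-D3(BJ)/def2-SVP in the gas phase that comes to 26.3 kcal/mol.

The kinds of energy can now be taken in turn. Zero-point motion enters next and leaves a barrier in electronic energy with zero-point energy above the reactant at its lowest located minimum at ωB97M-V/def2-TZVP//B3LYP-D3(BJ)/def2-SVP in the gas phase that comes to 24.7 kcal/mol. Thermal terms then bring a barrier in enthalpy above the reactant at its lowest located minimum at ωB97M-V/def2-TZVP//B3LYP-D3(BJ)/def2-SVP in the gas phase that comes to 24.7 kcal/mol. For the first of these, going from electronic energy to electronic energy with zero-point energy at B3LYP-D3(BJ)/def2-SVP in the gas phase lowers the barrier, counted from the reactant at its lowest located minimum, by 1.6 kcal/mol. For the second, going from electronic energy to enthalpy at B3LYP-D3(BJ)/def2-SVP in the gas phase lowers the barrier, counted from the reactant at its lowest located minimum, by 1.6 kcal/mol.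

The free energy of activation is the gap in free energy between the transition state and the reactant, the quantity that enters a rate expression. For this opening it appears as a barrier in free energy (harmonic, 1 atm) above the reactant at its lowest located minimum at ωB97M-V/def2-TZVP//B3LYP-D3(BJ)/def2-SVP in the gas phase that comes to 25.0 kcal/mol. Here too, going from electronic energy to free energy (harmonic, 1 atm) at B3LYP-D3(BJ)/def2-SVP in the gas phase lowers the barrier, counted from the reactant at its lowest located minimum, by 1.4 kcal/mol. The low vibrational modes can be handled in another way, and that treatment brings a barrier in free energy (low modes after Grimme, 1 atm) above the reactant at its lowest located minimum at ωB97M-V/def2-TZVP//B3LYP-D3(BJ)/def2-SVP in the gas phase that comes to 24.8 kcal/mol.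

The standard state is the final setting to vary. For the harmonic treatment, the change brings a barrier in free energy (harmonic, 1 M) above the reactant at its lowest located minimum at ωB97M-V/def2-TZVP//B3LYP-D3(BJ)/def2-SVP in the gas phase that comes to 25.0 kcal/mol. For the treatment of low modes just named, it brings a barrier in free energy (low modes after Grimme, 1 M) above the reactant at its lowest located minimum at ωB97M-V/def2-TZVP//B3LYP-D3(BJ)/def2-SVP in the gas phase that comes to 24.8 kcal/mol. Over the whole route from the bare energy, going from electronic energy to free energy (low modes after Grimme, 1 M) at B3LYP-D3(BJ)/def2-SVP in the gas phase lowers the barrier, counted from the reactant at its lowest located minimum, by 1.5 kcal/mol.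

Where does the count begin? So far every zero has been the one named at the outset. The path has a starting point of its own, and from it the step has a barrier in electronic energy above the minimum at the reactant end of the path at ωB97M-V/def2-TZVP//B3LYP-D3(BJ)/def2-SVP in the gas phase that comes to 26.0 kcal/mol.

There remains the place where the step leads. The step ends with a 3.0 kcal/mol reaction energy in electronic energy between the minima at the two ends of the path at ωB97M-V/def2-TZVP//B3LYP-D3(BJ)/def2-SVP in the gas phase. The opening shows a -0.1 kcal/mol reaction energy in electronic energy between the minima at the two ends of the path at B3LYP-D3(BJ)/def2-SVP in the gas phase.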